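The ketene `CS[CH:6]=[C:5]=O` carries a methylthio group on its terminal carbon C6, and C6 is double-bonded to the central carbon C5, which bears the ketene oxygen. C5 carries no hydrogen, while C6 carries one. The aldehyde `COC(=O)OC[CH:4]=[O:7]` has its carbonyl carbon C4 double-bonded to O7, and C4 also bears one hydrogen and a methylene group that leads through an oxygen atom to a methyl carbonate. That carbonate end takes no part in the bond changes. Four atoms do: C6 and C5 of the ketene, C4 and O7 of the aldehyde. Two bonds form, C6-C4 and C5-O7, while C6-C5 and C4-O7 each drop to a single bond. Each product holds a four-membered lactone ring. C4 and C6 each end up with four different substituents, among them the carbonate arm on C4 and the methylthio group on C6.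

The fork therefore lies in the arrangement of these two groups, and the two paths go by the names of their products. In labelled form, the path to the trans lactone `COC(=O)OC[C@H]1OC(=O)[C@@H]1SC` is `CS[CH:6]=[C:5]=O.COC(=O)OC[CH:4]=[O:7]>>COC(=O)OC[C@@H:4]1[C@@H:6](SC)[C:5](=O)[O:7]1`, and the path to the cis lactone `COC(=O)OC[C@H]1OC(=O)[C@H]1SC` is `CS[CH:6]=[C:5]=O.COC(=O)OC[CH:4]=[O:7]>>COC(=O)OC[C@@H:4]1[C@H:6](SC)[C:5](=O)[O:7]1`. The same bonds appear on both paths. Which arrangement has the lower barrier?

The forecaster assumed that C4 would become electron-poor on the way to the transition state. It reasoned that the sulfur lone pairs would stabilise C4 with the two groups on the same side. Attraction between the methylthio group and the carbonate arm should favour that compact arrangement as well. The forecaster judged that C6 would be hardly pyramidal at that point, and it thought that the methylthio group would stay small during the approach. The trans arrangement would lose both kinds of help. The forecaster expected that the cis lactone path would have the lower barrier.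

Energies are given in electronic energy at ωB97M-V/def2-TZVP//B3LYP-D3(BJ)/def2-SVP in the gas phase, unless something else is named, and a barrier is counted from the separated molecules. As for the two barriers, the blind forecast that the cis lactone path would have the lower barrier does not hold: the barrier in electronic energy above the separated molecules at ωB97M-V/def2-TZVP//B3LYP-D3(BJ)/def2-SVP in the gas phase on the trans lactone path, 22.6 kcal/mol, and that on the cis lactone path, 23.4 kcal/mol, are about the same. Set side by side, the barrier in electronic energy above the separated molecules at ωB97M-V/def2-TZVP//B3LYP-D3(BJ)/def2-SVP in the gas phase of the cis lactone path and that of the trans lactone path lie 0.8 kcal/mol apart, which counts as about the same. The trans lactone path and the cis lactone path lie too close to name a winner.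

The transition states come next, and bond orders are Wiberg bond orders in the IAO basis, at B3LYP-D3(BJ)/def2-SVP. The transition state is early in both paths. The two paths are about the same in the mean share of their change in bond order that the two forming bonds have made and the share of its change in bond order that C6-C4 has made, all at the transition state. The paths part at C5-O7, the bond to the aldehyde oxygen. The share of its change in bond order that C5-O7 has made at the transition state of the cis lactone path, 39%, is smaller than that at the transition state of the trans lactone path, 50%. Within a single path the two forming bonds can be compared as well: C5-O7 is further along than C6-C4 at the transition state of the trans lactone path. The same pair of bonds enters the synchronicity, where the synchronicity at the transition state of the cis lactone path, 0.79, is larger than that at the transition state of the trans lactone path, 0.66.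

At the product side of the fork stand the two lactones, and the reaction energy in electronic energy between the separate, relaxed molecules of the two sides at ωB97M-V/def2-TZVP//B3LYP-D3(BJ)/def2-SVP in the gas phase on the cis lactone path, -32.0 kcal/mol, is higher than that on the trans lactone path, -33.4 kcal/mol. A final look goes to the two barriers at the geometry's own level: the barrier in electronic energy above the separated molecules at B3LYP-D3(BJ)/def2-SVP in the gas phase on the trans lactone path, 14.7 kcal/mol, and that on the cis lactone path, 15.5 kcal/mol, are about the same.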